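`CC(C)/[CH:4]=[S+:7]/[O-:8].C1CC1[CH:3]=[CH2:2]>>CC(C)[C@@H:4]1[S:7][O:8][C@H:3](C2CC2)[CH2:2]1`

`CC(C)/[CH:4]=[S+:7]/[O-:8].Fc1ccccc1[CH:3]=[CH2:2]>>CC(C)[C@@H:4]1[S:7][O:8][C@H:3](c2ccccc2F)[CH2:2]1`

Each of the two reactions drawn here, read from left to right, is a 1,3-dipolar cycloaddition of a sulfine (a thiocarbonyl oxide) to an alkene.

What stays the same in both members: the sulfine, and the bonds that change at the reacting atoms. The sulfine is a chain of three atoms, C4, S7 and O8, with C4 double-bonded to S7 and O8 singly bonded to S7. As drawn, S7 carries the positive formal charge and O8 the negative one. C4 also holds one hydrogen and an isopropyl group. The alkene partner has a methylene end, C2, double-bonded to C3, and C3 holds one hydrogen plus the group that varies. In both members two bonds form: C4-C2 joins the sulfine carbon to the methylene end, and O8-C3 joins the oxygen to the substituted alkene carbon. C2-C3 drops to a single bond, and C4-S7 drops to a single bond. S7 keeps its two neighbours, C4 and O8.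

The one change is the group on C3. The cyclopropyl member has a cyclopropyl ring there. The 2-fluorophenyl member has a benzene ring there, attached through one ring carbon, with fluorine on the neighbouring ring carbon. In each member the group sits directly on an atom that takes on a new bond, O8-C3.

Each product is a saturated five-membered ring running C4, S7, O8, C3, C2. The isopropyl group stays on C4, the varied group stays on C3, and C2 is the methylene between them.

No structure is optimised anew in the solvent model: the geometries are the gas-phase ones; a gap is called only where it is larger than 1.0 kcal/mol; all barriers here are electronic energies from one level, B3LYP-D3(BJ)/def2-SVP; either member's barrier starts from the separated molecules. The members are compared by their endo transition states, and the exo ones are left out.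

The cyclopropyl member's barrier stands at 8.1 kcal/mol and the 2-fluorophenyl member's at 3.8 kcal/mol in the gas phase; between the two lies a gap of 4.3 kcal/mol, the 2-fluorophenyl member being the lower.

In a conductor-like polarizable continuum model of toluene, the cyclopropyl member has a barrier of 9.2 kcal/mol and the 2-fluorophenyl member one of 4.1 kcal/mol, a gap of 5.1 kcal/mol with the 2-fluorophenyl member as the lower.

From the gas phase to the conductor-like model of toluene the cyclopropyl member's barrier moves by +1.1 kcal/mol and the 2-fluorophenyl member's by +0.3 kcal/mol; the gap between the two, counted as the 2-fluorophenyl member's barrier less the cyclopropyl member's, changes from -4.3 kcal/mol to -5.1 kcal/mol, by 0.8 kcal/mol.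

Among 436 counted pairs that 356 reactions of the class form, by size, the median move is 1.2 kcal/mol for a barrier and 0.3 kcal/mol for a gap, and eight gaps of ten move by 0.6 kcal/mol or less; 297 of the pairs have a gap that is called in the gas phase: in the conductor-like model of toluene the order is kept in 272 of these, turned round in none and too close to call in 25; this pair is among those counted.

With a further pair of the class in view, the gap in the gas phase stands for the gap in the conductor-like model of toluene, give or take 0.6 kcal/mol in eight cases of ten; the barriers themselves move at least twice as far: 1.2 kcal/mol in the median against 0.3 kcal/mol; these numbers are on the change of medium alone, not on how true the continuum model is.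

Worked on this pair: a move of 0.8 kcal/mol, beyond the allowance of 0.6 kcal/mol; the 2-fluorophenyl member has the lower barrier in the gas phase and in the conductor-like model of toluene alike: the order holds.

How often such an estimate holds was counted on some computed cases of the class; for further cases it may hold less often.

Oxidised sulfur needs a larger basis than def2-SVP. B3LYP-D3(BJ)/def2-SVP puts the gas-phase barriers too low: on the same geometries ωB97M-V/def2-TZVP gives 20.1 kcal/mol for the cyclopropyl member and 15.4 kcal/mol for the 2-fluorophenyl member.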